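Two reactions to keep apart, the 4-chlorophenyl member `C[C:1]([CH3:5])=[C:8](C)[CH-:6][N+:10]#[C:7]c1ccc(Cl)cc1>>C[C:1](=[CH2:5])/[C:8](C)=[CH:6]\[N:10]=[CH:7]\c1ccc(Cl)cc1` and the cyano member `C[C:1]([CH3:5])=[C:8](C)[CH-:6][N+:10]#[C:7]C#N>>C[C:1](=[CH2:5])/[C:8](C)=[CH:6]\[N:10]=[CH:7]\C#N`. One class holds both reactions shown: taken from left to right as drawn, either one is a [1,6] shift of hydrogen from a methyl group, cis to the dipole on the far carbon of the vinyl group, to the nitrile carbon of a C-vinyl nitrile ylide, giving a 2-azatriene.

Same in both: the chain of atoms from C5 to C7 and how it is rewired. The left-hand side is the ylide. C5 is a methyl carbon on C1 and carries H5, C1 is double-bonded to C8, and C8 is bonded to C6. C6 bears the formal negative charge, N10 bears the formal positive charge, and N10 is triple-bonded to C7. The right-hand side is the uncharged azatriene.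

What changes between the two sides: H5-C7 forms and H5-C5 breaks. C5-C1 rises to a double bond, C8-C6 rises to a double bond, and C1-C8 drops to a single bond. Between N10 and C7, the triple bond of the left-hand side is a double bond on the right-hand side. Both formal charges are gone.

The one changed group is the substituent on C7: a 4-chlorophenyl group in the 4-chlorophenyl member, a cyano group in the cyano member. On each side it stands directly on C7, an atom whose bonds change and the one that holds the former H5 on the right-hand side. In the 4-chlorophenyl member, the chlorine stands further off, on the ring position opposite the attachment to C7.

The same structures, those optimised at B3LYP-D3(BJ)/def2-SVP, are used at both levels; reaction energies are ranked with their signs, the more negative being the lower, and not ranked at 1.0 kcal/mol or less apart; both reaction energies are defined alike: the difference between the reactant and the product, each at its lowest located minimum, with the left-hand side subtracted; gas phase and electronic energy are common to the four reaction energies. Taken at M06-2X/def2-TZVP, the reaction energy is -27.8 kcal/mol in the 4-chlorophenyl member's case and -23.3 kcal/mol in the cyano member's; the difference comes to 4.5 kcal/mol, and the lower value belongs to the 4-chlorophenyl member. At ωB97M-V/def2-TZVP the 4-chlorophenyl member shows a reaction energy of -28.3 kcal/mol, the cyano member one of -24.3 kcal/mol; the two differ by 4.0 kcal/mol, with the 4-chlorophenyl member the lower. The difference, the cyano member's reaction energy less the 4-chlorophenyl member's, is itself a reaction energy: that of a formal exchange, the cyano member's reaction run forwards and the 4-chlorophenyl member's run backwards. Between M06-2X/def2-TZVP and ωB97M-V/def2-TZVP the shifts in reaction energy are -0.5 kcal/mol for the 4-chlorophenyl member, -1.0 kcal/mol for the cyano member; the difference was +4.5 kcal/mol and becomes +4.0 kcal/mol: a change of 0.5 kcal/mol. Within the class (123 counted pairs from 113 reactions), the median sizes are 1.0 kcal/mol for the shift of a reaction energy and 0.4 kcal/mol for the change of a difference; in eight pairs out of ten the change stays at 0.6 kcal/mol or less; of 85 pairs with a lower member at M06-2X/def2-TZVP, that member is still the lower at ωB97M-V/def2-TZVP in 70, the other one in none, and the call is too close in 15; the pairs counted for the class include this pair. In the case of one more pair from this class, the difference at M06-2X/def2-TZVP serves as the estimate at ωB97M-V/def2-TZVP, to within 0.6 kcal/mol eight times out of ten; in 70 of the 85 ranked pairs the lower member stays the same; one reaction energy alone shifts by 1.0 kcal/mol in the median, at least double the 0.4 kcal/mol of a difference; the counts compare one setting with the other and give no verdict on either level. Carried over unchanged, this pair's difference would be off by 0.5 kcal/mol, within the 0.6 kcal/mol allowed; and the 4-chlorophenyl member keeps the lower reaction energy from M06-2X/def2-TZVP to ωB97M-V/def2-TZVP.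

How often such an estimate holds was counted on some computed cases of the class; for further cases it may hold less often.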